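Which bonds have to be made and broken between the labelled atoms in `C/[N:5]=[N:4]/[O:8][CH:9](C)C>>C/[N:5]=[N+:4](/[O-:8])[CH:9](C)C`, and what sits at those atoms?

This step is classed by the bonds that change in it: a carbon-nitrogen bond forms and a carbon-oxygen bond breaks; the other members are steps that start from one molecule, taken from two public data sets and computed anew, that share this pattern. The sorting looks at the changing bonds and at which of them share an atom, at nothing beyond in the molecule; the members hold up to 10 non-hydrogen atoms.

The bond to be made is C9-N4 and the bond to be broken is C9-O8. Both share C9, so C9 exchanges one partner for another: O8 on the left, N4 on the right. O8 and N4 are neighbours in the reactant, so C9 moves between two atoms that are already bonded to each other.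

The reactant is an open chain. A methyl group stands on N5, a double bond joins N5 to N4, a single bond joins N4 to O8, and a single bond joins O8 to C9. As drawn, the methyl group and O8 lie on opposite sides of that double bond. C9 is the central carbon of an isopropyl group: it bears two methyl groups and one hydrogen, and its fourth bond runs to O8. No atom of the reactant carries a formal charge.

The product is an azoxy compound and an isomer of the reactant. New in it is the bond from the isopropyl group to N4. N4 now has three neighbours, N5, O8 and C9, and bears a formal positive charge; O8 is bonded to N4 alone and bears a formal negative charge. At the saddle point, three of the four labelled atoms form a ring, and the other labelled atom lies outside it.

The two barriers told here count from the minimum at the reactant end of the path; in this class one molecule passes through the saddle point; all at B3LYP-D3(BJ)/def2-SVP, geometries and harmonic frequencies too, as an ideal gas at 298.15 K and 1 atm. To the electronic barrier are added the changes in zero-point energy and thermal enthalpy and the entropy term, which is minus the temperature times the change in entropy. This step's barrier: 66.1 kcal/mol in electronic energy, 63.6 kcal/mol in free energy; the correction is -2.5 kcal/mol. One molecule keeps its translation and nearly all its rotation: the entropy term alone comes to -0.3 kcal/mol. Over 111 counted steps of the class: a median correction of -1.6 kcal/mol, -2.4 kcal/mol to -0.5 kcal/mol for four in five; this step's correction lies under that range. To estimate a further step of this class, take 1.6 kcal/mol off its electronic barrier and expect to be within 1.1 kcal/mol, as for at least four in five counted steps. The rule's answer for this step is 64.5 kcal/mol, the calculated barrier 63.6 kcal/mol; they part by 0.9 kcal/mol: inside the margin; the margin is the greater distance from the median to an end of the range, so a step past the end nearer the median may still fall inside it.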